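In the six-membered ring of `COC(=O)[c:7]1[n:4][n:10][cH:9][n:1][n:8]1` the ester group sits on C7 and a lone hydrogen on C9, with two nitrogen atoms between these carbons on either side. In `[CH:2]#[C:6]C1CC1` the cyclopropyl ring sits on C6, and the terminal C2 carries a hydrogen. The step as drawn is `COC(=O)[c:7]1[n:4][n:10][cH:9][n:1][n:8]1.C1CC1[C:6]#[CH:2]>>COC(=O)[C@@:7]12[N:4]=[N:10][C@@H:9]([N:1]=[N:8]1)[CH:2]=[C:6]2C1CC1`. The step drawn here, read from left to right, is a Diels-Alder reaction of an azine with an alkyne. C7-C6 and C9-C2 form.

The forecaster reasoned that the ester group would pull electron density out of the ring and lower its empty orbital. The cyclopropyl group was thought to be a mild donor, but a terminal alkyne should still be a poor partner. The forecaster judged the pairing of C7 with C6 to be a little costlier than the alternative. The forecaster argued that two strong sigma bonds would outweigh the loss of one alkyne pi bond and of the ring's stabilisation. It expected a bound adduct, and it thought the new bicyclic ring would give part of that gain back.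

Energies are given in electronic energy at ωB97M-V/def2-TZVP//B3LYP-D3(BJ)/def2-SVP in the gas phase and a barrier is counted from the separated molecules, unless something else is named. How high is the climb? The calculation finds a 13.3 kcal/mol barrier above the separated molecules, in electronic energy at ωB97M-V/def2-TZVP//B3LYP-D3(BJ)/def2-SVP in the gas phase. The blind forecast of 23.0 kcal/mol for the barrier in electronic energy above the separated molecules at ωB97M-V/def2-TZVP//B3LYP-D3(BJ)/def2-SVP in the gas phase proved 9.7 kcal/mol too high.

Other kinds of energy attach other numbers to this saddle point. Next comes a 14.3 kcal/mol barrier above the separated molecules, in electronic energy with zero-point energy at ωB97M-V/def2-TZVP//B3LYP-D3(BJ)/def2-SVP in the gas phase. Enthalpy then gives a 13.7 kcal/mol barrier above the separated molecules, in enthalpy at ωB97M-V/def2-TZVP//B3LYP-D3(BJ)/def2-SVP in the gas phase. The free energy brings a 28.4 kcal/mol barrier above the separated molecules, in free energy (harmonic, 1 atm) at ωB97M-V/def2-TZVP//B3LYP-D3(BJ)/def2-SVP in the gas phase.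

The treatment of low modes after Grimme places the entropy of each vibration between that of a harmonic oscillator and that of a free rotor, the softer the vibration the closer to the rotor, while zero-point energy and enthalpy stay harmonic. This treatment gives a 28.5 kcal/mol barrier above the separated molecules, in free energy (low modes after Grimme, 1 atm) at ωB97M-V/def2-TZVP//B3LYP-D3(BJ)/def2-SVP in the gas phase. The standard state is the remaining choice. The harmonic treatment then gives a 26.5 kcal/mol barrier above the separated molecules, in free energy (harmonic, 1 M) at ωB97M-V/def2-TZVP//B3LYP-D3(BJ)/def2-SVP in the gas phase.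

The method can change while the geometries stay. Level after level on the same structures (the saddle point and the minima on both sides, from B3LYP-D3(BJ)/def2-SVP), the barrier in electronic energy above the separated molecules in the gas phase reads 7.4 kcal/mol at B3LYP-D3(BJ)/def2-SVP, 15.9 kcal/mol at B3LYP/6-31G(d), 11.2 kcal/mol at M06-2X/6-311+G(d,p), 14.8 kcal/mol at ωB97X-D/def2-TZVP and 13.3 kcal/mol at ωB97M-V/def2-TZVP.

A solvent model comes last. Going from the gas phase to the SMD (solvation model based on density) continuum model of acetonitrile at B3LYP-D3(BJ)/def2-SVP, in electronic energy, raises the barrier, counted from the separated molecules, by 2.0 kcal/mol.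

The step leads to the bicyclic adduct. The path has a -36.4 kcal/mol reaction energy between the minima at the two ends of the path, in electronic energy at ωB97M-V/def2-TZVP//B3LYP-D3(BJ)/def2-SVP in the gas phase. Concerning the reaction energy, the blind forecast of -24.0 kcal/mol for the reaction energy in electronic energy between the separate, relaxed molecules of the two sides at ωB97M-V/def2-TZVP//B3LYP-D3(BJ)/def2-SVP in the gas phase proved 18.8 kcal/mol too high.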